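Which bonds have to be made and broken in `CCO[C:7]1=[CH:9][C@@H:5](c2ccccc2)[N:4]=[N:2][CH2:3]1>>CCO[C:7](/[CH:9]=[CH:5]\c1ccccc1)=[CH2:3].[N:4]#[N:2]`? Two bonds break: C5-N4 and C3-N2. C5-C9 rises to a double bond, C7-C3 rises to a double bond, and N2-N4 rises to a triple bond. C9-C7 drops to a single bond. That is the whole list: no pair of atoms that is unbonded in the reactant ends up bonded.

Now read the reactant, `CCO[C:7]1=[CH:9][C@@H:5](c2ccccc2)[N:4]=[N:2][CH2:3]1`, atom by atom. It is a ring of six atoms. Start at C3, a methylene carbon joined to C7 and N2. C7 carries the ethoxy group and a double bond to C9, which bears one hydrogen. C9 is joined to C5, the one stereocentre, which carries the phenyl group and a hydrogen. C5 is joined to N4, a double bond links N4 and N2, and N2 closes the ring at C3.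

What do you notice? The ring holds two double bonds, and the saturated carbons C3 and C5 separate them on either side. Each bond that breaks runs from one of those saturated carbons to a nitrogen. Cut both, and N2 and N4 have no link left to carbon: the pair leaves as `N#N`. What stays is a chain of four carbons that runs C3, C7, C9, C5.

How do the electrons get there? Draw three curved arrows. The pair of C5-N4, which breaks, goes to C5-C9, which gains double-bond character. The pi pair between C7 and C9 goes to C7-C3, which gains double-bond character. The pair of C3-N2, which breaks, goes between N2 and N4.

What do you have at the end? The diene `[CH2:3]=[C:7](/[CH:9]=[CH:5]\c1ccccc1)OCC`. C3 is now a terminal methylene, C7 still carries the ethoxy group, a single bond joins C7 and C9, and C5 keeps its phenyl group but is a stereocentre no longer. One molecule has become two.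

How high is the barrier to all this? Energies are electronic, at B3LYP-D3(BJ)/def2-SVP; the barrier is counted from the minimum at the reactant end of the path; each number in a solvent rests on single points at the gas-phase geometries and is set against the gas phase; 0.5 kcal/mol or less counts as about the same. For this step the calculation finds a barrier of 9.3 kcal/mol in the gas phase. With the conductor-like model, acetonitrile raises the barrier by 1.9 kcal/mol; toluene raises it by 1.1 kcal/mol. With SMD, acetonitrile raises the barrier by 2.5 kcal/mol; toluene raises it by 1.4 kcal/mol. The two continuum models part most for acetonitrile: SMD gives a barrier 0.6 kcal/mol higher than the conductor-like model. Charges are IAO charges. The labelled atoms are, as drawn, the ring carbons C3, C5, C7 and C9 and the ring nitrogens N2 and N4: at them C5-N4 and C3-N2 break, C5-C9 and C7-C3 rise to double bonds, N2-N4 rises to a triple bond, and C9-C7 drops to a single bond. At the transition state the labelled atoms bear about as much charge, signs aside, as at the reactant end of the path. Take 100 steps computed alike whose labelled atoms bear about as much charge, signs aside, at the transition state: acetonitrile in the conductor-like model lowers the barrier in 54 of them, leaves it about the same in 33 and raises it in 13; this step is among the 13 with the higher barrier; in SMD acetonitrile raises this step's barrier.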